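Take the drawing and read off which groups sit on the reacting atoms: `COC(=O)[C:4]1=[CH:5][C@@H:8]2C[C@](C)(Cl)[C@H:6]1[O:7][C:2]2=O>>COC(=O)[C:4]1=[CH:6][C@@](C)(Cl)C[CH:8]=[CH:5]1.O=[C:2]=[O:7]`. As drawn, from left to right, this step is a retro-Diels-Alder loss of carbon dioxide from the bicyclic adduct of a 2-pyrone and an alkene. What do you see at C4? It carries the methyl ester group and is drawn double to C5, a carbon with one hydrogen. C5 is joined to C8, which holds one hydrogen, a ring methylene and the lactone carbonyl carbon C2. And what stands at the other end of the lactone? C6 holds one hydrogen and the lactone oxygen O7, is bonded to C4, and has as its neighbour the carbon that bears both a methyl group and a chlorine. That carbon reaches C8 through the methylene. C4, C5, C8, the methylene, the chlorine-bearing carbon and C6 make a six-membered ring, and C2 with O7 spans it from C8 to C6 as a two-atom lactone bridge. Which bonds change? C8-C2 breaks, and C6-O7 breaks. In the small product, O7-C2 rises to a double bond. On the ring, C8-C5 rises to a double bond, C4-C6 rises to a double bond, and C5-C4 drops to a single bond. In the diene that runs C6, C4, C5, C8, the ester group stands on the inner carbon C4, and the carbon with the methyl group and the chlorine is bonded to the end carbon C6. The geometries are those optimised in the gas phase, and a solvent model enters by single-point energies on them; the barriers told here are electronic energies, all at B3LYP-D3(BJ)/def2-SVP; each barrier stands above the reactant at its lowest located minimum. This step's barrier stands at 32.0 kcal/mol in a conductor-like polarizable continuum model of acetonitrile and at 32.2 kcal/mol in the SMD (solvation model based on density) continuum model of acetonitrile; that makes a shift of +0.2 kcal/mol. With 400 steps of this class counted, the shifts centre on a median of +0.3 kcal/mol, with eight of ten inside +0.1 kcal/mol to +0.4 kcal/mol; this step, itself counted, lies within that span. For a further step that belongs to this class, to get the barrier in the SMD model of acetonitrile, add 0.3 kcal/mol to the one in the conductor-like model of acetonitrile; the margin that goes with the estimate is 0.2 kcal/mol (so far does the span reach from its median); such a margin leaves each model's own error aside; more than half of the median shift is margin here (0.2 kcal/mol of 0.3 kcal/mol): the direction carries to a further step, the size much less so. Worked through for this step, 32.0 kcal/mol plus 0.3 kcal/mol equals 32.3 kcal/mol; in the SMD model of acetonitrile the calculation finds 32.2 kcal/mol, and that leaves 0.1 kcal/mol, inside the margin; the barrier in the conductor-like model of acetonitrile, left as it is, lies 0.2 kcal/mol from the value computed in the SMD model of acetonitrile. On the same geometries the more reliable ωB97M-V/def2-TZVP puts this step's gas-phase barrier 7.0 kcal/mol higher than B3LYP-D3(BJ)/def2-SVP does.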